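`N/[C:3](N[CH:6]=[O:2])=[CH:4]\O`

The reacting atoms at the saddle point form a ring of four atoms, C3, C4, O2 and C6, in this step: `N/[C:3](N[CH:6]=[O:2])=[CH:4]\O>>N[C:3]12N[C@@H:6]1[O:2][C@@H:4]2O`. This step is classed by the bonds that change in it: a carbon-carbon bond forms, a carbon-oxygen bond forms, a carbon-carbon double bond becomes a single bond and a carbon-oxygen double bond becomes a single bond; the other members are steps that start from one molecule, taken from a public data set and computed anew, that share this pattern. The sorting looks at the changing bonds and at which of them share an atom, at nothing beyond in the molecule; the members hold up to 9 non-hydrogen atoms.

The reactant is an open chain with no ring in it. C3 carries an amino group and a second nitrogen, and a double bond joins it to C4. C4 bears a hydroxyl group and one hydrogen. The second nitrogen holds a hydrogen and links C3 to C6, the carbon of a formyl group, which has one hydrogen and a double bond to O2. Two bonds form, each between atoms that are unbonded in the reactant. C3-C6 forms, joining the two carbons on either side of the linking nitrogen. C4-O2 forms, tying the formyl oxygen to the hydroxyl-bearing carbon. C3-C4 drops to a single bond, and C6-O2 drops to a single bond. The product is bicyclic, and the new C3-C6 bond is the edge its two rings share. One ring is three-membered, closed through the linking nitrogen. The other ring holds O2 as the bridge between C6 and C4. C3 now carries two nitrogens and two carbons; C6 holds the linking nitrogen, O2 and one hydrogen; C4 holds O2, the hydroxyl group and one hydrogen.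

In this class one molecule passes through the saddle point; its barriers here are measured from the minimum at the reactant end of the path, at B3LYP-D3(BJ)/def2-SVP, gas phase, on that level's own geometries and harmonic frequencies. To the electronic barrier is added the change in zero-point energy, the energy that a molecule's vibrations keep even at absolute zero. This step has an electronic barrier of 85.9 kcal/mol; with zero-point energy it stands at 85.1 kcal/mol: a correction of -0.8 kcal/mol. Counted over 107 of the class's steps, the correction has a median of -1.6 kcal/mol; the middle four fifths reach from -2.5 kcal/mol to -1.0 kcal/mol; the step told here lies over that range. On a further step of the class take 1.6 kcal/mol off the electronic barrier and keep a margin of 0.9 kcal/mol: that held in at least four of five counted steps. On this step the rule predicts 84.3 kcal/mol, the calculation finds 85.1 kcal/mol, 0.8 kcal/mol away, inside the margin; the margin is the greater distance from the median to an end of the range, so a step past the end nearer the median may still fall inside it.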